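`C[C:3](=[S:9])[O:6][c:2]1ccccc1-c1ccccc1F`

Start with what sits around the reacting atoms. On the left, C3 carries a methyl group, a double bond to S9 and a single bond to O6. O6 in turn joins C3 to the ring carbon C2. The ring carbon next to C2 bears a second benzene ring, and that ring has a fluorine beside its link to the first ring. The step as drawn is `C[C:3](=[S:9])[O:6][c:2]1ccccc1-c1ccccc1F>>C[C:3]([S:9][c:2]1ccccc1-c1ccccc1F)=[O:6]`.

As drawn, from left to right, this step is a 1,3 shift of an aryl group from oxygen to sulfur in O-aryl thiono compounds.

Reading across the arrow, C2-S9 forms and C2-O6 breaks. C3-S9 drops to a single bond and O6-C3 rises to a double bond. The methyl group stays on C3, and the two rings and the fluorine are drawn alike on both sides. So the aryl group has moved from one end of the carbon's oxygen and sulfur pair to the other.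

A chemist planning this step has three plain questions. How high is the climb? From which point is it counted? How far does the figure move when the same structures are scored by another method?

Before any figure, a word on the count: the level is ωB97M-V/def2-TZVP//B3LYP-D3(BJ)/def2-SVP in the gas phase, the energies are given in electronic energy and a barrier is counted from the reactant at its lowest located minimum, unless something else is named. For this shift, the calculation finds a 44.4 kcal/mol barrier in electronic energy above the reactant at its lowest located minimum at ωB97M-V/def2-TZVP//B3LYP-D3(BJ)/def2-SVP in the gas phase.

Now the starting point. The path has a minimum of its own at the reactant end, and a count can begin there too. From that point the same saddle point carries a 44.0 kcal/mol barrier in electronic energy above the minimum at the reactant end of the path at ωB97M-V/def2-TZVP//B3LYP-D3(BJ)/def2-SVP in the gas phase.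

Next comes the method, with the geometries left untouched. One set of structures, the saddle point and the minima on both sides as optimised at B3LYP-D3(BJ)/def2-SVP, gives a barrier in electronic energy above the reactant at its lowest located minimum in the gas phase of 42.0 kcal/mol at B3LYP-D3(BJ)/def2-SVP, 47.2 kcal/mol at M06-2X/def2-TZVP, 44.6 kcal/mol at ωB97X-D/def2-TZVP and 44.4 kcal/mol at ωB97M-V/def2-TZVP. Taking the geometry's own level as the reference, from B3LYP-D3(BJ)/def2-SVP to M06-2X/def2-TZVP//B3LYP-D3(BJ)/def2-SVP the barrier, counted from the reactant at its lowest located minimum, rises by 5.2 kcal/mol; both barriers are in electronic energy in the gas phase. On the same reference, from B3LYP-D3(BJ)/def2-SVP to ωB97X-D/def2-TZVP//B3LYP-D3(BJ)/def2-SVP the barrier, counted from the reactant at its lowest located minimum, rises by 2.6 kcal/mol; both barriers are in electronic energy in the gas phase.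

That leaves the question of where the step leads. The step shows a -9.5 kcal/mol reaction energy in electronic energy between the minima at the two ends of the path at B3LYP-D3(BJ)/def2-SVP in the gas phase. The shift has a -11.2 kcal/mol reaction energy in electronic energy between the minima at the two ends of the path at ωB97M-V/def2-TZVP//B3LYP-D3(BJ)/def2-SVP in the gas phase.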